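Which bonds have to be made, and which are lost, in `C[CH:3]=[C:9]=O.CCO[CH:7]=[CH2:1]>>CCO[C@@H:7]1[C:9](=O)[C@@H:3](C)[CH2:1]1`? As drawn, from left to right, this step is a [2+2] cycloaddition of a ketene with an alkene to a cyclobutanone. You make two new bonds, C3-C1 and C9-C7. And what happens to the old ones? No atom leaves its partner: C3-C9 drops to a single bond, and C7-C1 drops to a single bond. Now look at the molecules. On the left you have methylketene, where C3 carries a methyl group and one hydrogen, and C9 carries the oxygen by a double bond. Beside it stands ethyl vinyl ether, where C7 carries the ethoxy group and one hydrogen, and C1 is a methylene end. What do you hold on the right? You hold one ring that runs C7, C9, C3, C1, with the carbonyl group at C9, the ethoxy group on C7 and the methyl group on C3. As drawn, C7 and C3 are stereocentres. All energies are electronic energies in the gas phase; reaction energies are differences between the separate, relaxed molecules of the two sides; the geometries come from B3LYP-D3(BJ)/def2-SVP and stay the same at both levels. From B3LYP-D3(BJ)/def2-SVP to B3LYP-D3(BJ)/def2-TZVP this step's reaction energy goes from -22.7 kcal/mol to -16.4 kcal/mol; that is a shift of +6.3 kcal/mol. In this class, with 85 steps counted, the median shift is +6.3 kcal/mol, with eight of ten between +5.6 kcal/mol and +7.1 kcal/mol; this step is among those counted and lies inside that span. As to a further step of the class, its reaction energy at B3LYP-D3(BJ)/def2-SVP plus 6.3 kcal/mol stands for the one at B3LYP-D3(BJ)/def2-TZVP, usually to within 0.8 kcal/mol (how far the span above reaches from its median); the margin tells how well the one level can stand in for the other in this class, not how accurate either is. On this step -22.7 kcal/mol plus 6.3 kcal/mol gives -16.4 kcal/mol, which is the value computed at B3LYP-D3(BJ)/def2-TZVP to the tenth.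

How often such an estimate holds was counted on some computed cases of the class; for further cases it may hold less often.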